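In the reaction `COc1ccc([C:5]#[N+:4][N-:3][C:2](OC)=[CH2:8])cc1>>COc1ccc([C:5]2=[N:4][N:3]=[C:2](OC)[CH2:8]2)cc1`, C5 carries a para-methoxyphenyl group, C2 carries a methoxy group, and C8 is the methylene end of the double bond to C2. Between C5 and C2 stand N4, with a formal positive charge, and N3, with a formal negative charge. C5 and C8 are thus the two ends of a chain of five atoms, and the new bond C5-C8 closes a five-membered ring. C2-C8 drops to a single bond and N3-C2 rises to a double bond, while C5-N4, drawn triple in the reactant, is drawn double in the product. The step drawn here, read from left to right, is a 1,5-electrocyclisation of an N-vinyl nitrile imine. The saddle point of this step and the minima on both sides were optimised at B3LYP-D3(BJ)/def2-SVP, and every other level named here is a single point on those structures. How high is the barrier to closing the ring, what reaction energy goes with it, and how far do these numbers differ from level to level? What follows is electronic energy at B3LYP-D3(BJ)/def2-SVP in the gas phase, with each barrier counted from the reactant at its lowest located minimum, wherever nothing else is named. The optimisation level gives a 13.7 kcal/mol barrier at B3LYP-D3(BJ)/def2-SVP in the gas phase, in electronic energy, above the reactant at its lowest located minimum. For the whole step from open chain to ring, the calculation finds a -44.3 kcal/mol reaction energy at B3LYP-D3(BJ)/def2-SVP in the gas phase, in electronic energy, between the reactant and the product, each at its lowest located minimum. Single points at the next level yield a 14.2 kcal/mol barrier at PBE0-D3(BJ)/def2-SVP//B3LYP-D3(BJ)/def2-SVP in the gas phase, in electronic energy, above the reactant at its lowest located minimum. The ring closure as a whole comes out as a -49.1 kcal/mol reaction energy at PBE0-D3(BJ)/def2-SVP//B3LYP-D3(BJ)/def2-SVP in the gas phase, in electronic energy, between the reactant and the product, each at its lowest located minimum. Set beside the optimisation level, in electronic energy in the gas phase, the change from B3LYP-D3(BJ)/def2-SVP to PBE0-D3(BJ)/def2-SVP//B3LYP-D3(BJ)/def2-SVP moves the barrier, counted from the reactant at its lowest located minimum, by 0.5 kcal/mol: the two values count as about the same. What does the remaining level make of the same structures? The saddle point there stands at a 10.8 kcal/mol barrier at ωB97M-V/def2-TZVP//B3LYP-D3(BJ)/def2-SVP in the gas phase, in electronic energy, above the reactant at its lowest located minimum. For reactant and product, the single points yield a -55.4 kcal/mol reaction energy at ωB97M-V/def2-TZVP//B3LYP-D3(BJ)/def2-SVP in the gas phase, in electronic energy, between the reactant and the product, each at its lowest located minimum. Set beside the optimisation level once again, in electronic energy in the gas phase, the change from B3LYP-D3(BJ)/def2-SVP to ωB97M-V/def2-TZVP//B3LYP-D3(BJ)/def2-SVP lowers the barrier, counted from the reactant at its lowest located minimum, by 2.9 kcal/mol.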